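`C[C:7]1(C)[C:5](=O)[O:1][C@H:8]1c1ccc([N+](=O)[O-])cc1`

Two methyl groups sit on C7, and a para-nitrophenyl group and one hydrogen sit on C8, the two neighbouring carbons in this step: `C[C:7]1(C)[C:5](=O)[O:1][C@H:8]1c1ccc([N+](=O)[O-])cc1>>C[C:7](C)=[CH:8]c1ccc([N+](=O)[O-])cc1.O=[C:5]=[O:1]`. As drawn, from left to right, this step is a loss of carbon dioxide from a beta-lactone ([2+2] cycloreversion to an alkene). One molecule stands on the left and two on the right. The reactant is a cyclic ester, a lactone. Its ring has four members. C5 is the carbonyl carbon of the ester group and O1 is the ester oxygen inside the ring. C7 is a quaternary carbon, and C8 is a benzylic carbon that bears O1. C8 is also a stereocentre, drawn with one defined configuration. One product is the trisubstituted alkene `C[C:7](C)=[CH:8]c1ccc([N+](=O)[O-])cc1`, which holds C7 and C8 and the groups they carried. The other product is carbon dioxide, `O=[C:5]=[O:1]`, which holds C5, O1 and the carbonyl oxygen. The alkene has no stereocentre, and with two alike methyl groups on C7 its double bond has no cis or trans form. Two bonds break: C7-C5, a carbon-carbon bond, and C8-O1, a carbon-oxygen bond. They lie on opposite sides of the ring. On the product side no pair of atoms is newly joined; the new bonds are second bonds between atoms already linked. C7-C8 rises to a double bond, the double bond of the alkene. O1-C5 rises to a double bond, and O1 is then one of the two oxygens of carbon dioxide. In this class one molecule becomes two; a single level serves throughout, B3LYP-D3(BJ)/def2-SVP in the gas phase, for geometries and harmonic frequencies too; for both reaction energies the reactant side's energy is taken off the product side's: a difference between the separate, relaxed molecules of the two sides; free energies are for ideal gases at 298.15 K, each species at 1 atm. The electronic reaction energy of this step, -11.5 kcal/mol, becomes -25.3 kcal/mol in free energy: the correction amounts to -13.8 kcal/mol. By itself the entropy term is -12.0 kcal/mol: each of the two products has translation and rotation of its own, where the one reactant had a single share; the rest of the correction, -1.8 kcal/mol, is zero-point energy and thermal enthalpy. For the 8,144 computed steps of whatever class in which one molecule becomes two, the largest with 24 non-hydrogen atoms, the middle one of the corrections is -15.1 kcal/mol; four in five stay between -17.1 kcal/mol and -13.3 kcal/mol; where no class is known, take 15.1 kcal/mol off the electronic reaction energy and keep a margin of 2.0 kcal/mol. That margin comes from the steps counted, most of which lose a small molecule, and does not hold for every class: many steps that split a molecule take off about 18 kcal/mol. In this class by itself 172 steps are counted: a median correction of -13.4 kcal/mol, with four in five from -14.3 kcal/mol to -13.1 kcal/mol; the step told here stands inside that range. With the class known, take 13.4 kcal/mol off a further step's electronic reaction energy to get the one in free energy, with a margin of 0.9 kcal/mol (how far that range reaches from its median); it is the correction's spread that the margin measures: how accurate the reaction energy is at this level is another matter. The coarser rule, worked on this step, gives -26.6 kcal/mol where the calculation has -25.3 kcal/mol: 1.3 kcal/mol apart, inside the coarser rule's margin of 2.0 kcal/mol. With the class's median instead, -11.5 kcal/mol less 13.4 kcal/mol makes -24.9 kcal/mol, 0.4 kcal/mol away from the computed -25.3 kcal/mol, inside the class's margin of 0.9 kcal/mol; the nearer estimate is the class's.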